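The forecaster's first thought would be that the amino nitrogen could reach round to the acetyl carbon. Let me look at the same picture. The reactant is `C[C:8](=O)[N:7](O)[N:4](C)[NH2:3]`. The chain runs C8, N7, N4, N3. N7 carries the hydroxy group and the acetyl group. N4 carries a methyl group. N3 is the terminal amino nitrogen. The products are `C/[N:4]=[N:7]\O` and `C[C:8](=O)[NH2:3]`.

I read the bond changes off the drawing. C8-N3 forms. N7-C8 breaks. N4-N3 breaks. N7-N4 rises to a double bond. The reacting atoms close a ring of four atoms at the saddle point. One molecule goes in, two fragments come out.

Now the forecaster's line of thought. The forecaster judged the amino nitrogen a good donor and the acetyl carbon a reasonable acceptor. It reasoned that a ring this small would force a cramped approach to the carbonyl carbon. It thought the amide bond would resist cleavage because of its conjugation with the carbonyl. The forecaster pictured the hydroxy group on N7 and the methyl group on N4 as small helps. From this it expected a fairly high barrier. The forecaster reasoned that the energy released should pull the saddle point toward the reactant side. It argued that the new bond to carbon would have to build up before the amide could let go, so the breaking bonds should already be stretched. The forecaster concluded that these two pulls would leave a central transition state. It expected the hydrazine bond to be stretched further than the amide bond.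

I go to the geometry. I start with the amide bond. The optimised reactant has an N7-C8 distance of 1.39 Å at the reactant end of the path. At the saddle point I find an N7-C8 distance of 1.69 Å at the transition state. On this bond, the forecast of 1.62 Å for N7-C8 came out 0.07 Å too short, which counts as a hit.

Next the hydrazine bond. The starting structure shows an N4-N3 distance of 1.42 Å at the reactant end of the path. The saddle point shows an N4-N3 distance of 1.80 Å at the transition state. The forecast of 1.90 Å for N4-N3 came out 0.10 Å too long, which counts as a hit.

Then the new bond. The calculation puts a C8-N3 distance of 1.67 Å, and the path ends with a C8-N3 distance of 1.35 Å at the product end of the path. The saddle point carries a single imaginary frequency of 623i cm-1. I ask which stretch fills that mode: of the stretching of the three forming and breaking bonds in the imaginary mode, N4-N3 makes up 72%.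

How far along is each bond? I need a convention here: charges are IAO charges and bond orders are Wiberg bond orders in the IAO basis, at B3LYP-D3(BJ)/def2-SVP. For the new bond, C8-N3 has made 52% of its change in bond order at the transition state. For the amide bond, N7-C8 has made 45% of its change in bond order. For the hydrazine bond, N4-N3 has made 41% of its change in bond order. Over all three, the three forming and breaking bonds have made 46% of their change in bond order on average. The nitrogen pair in the middle has an N7-N4 bond order of 1.29. I also note a synchronicity of 0.93 at the transition state. As for the course of events, along the path the bonds change in one stage. Where the saddle point lies on the path: the blind forecast that the transition state would be central holds: the transition state is central.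

Do the charges move? The reactant has N3 with a charge of -0.47 e at the reactant end of the path, and the saddle point has N3 with a charge of -0.40 e at the transition state. The carbonyl carbon starts as C8 with a charge of 0.43 e at the reactant end of the path and becomes C8 with a charge of 0.44 e at the transition state.

The energies remain. The convention comes now: the level is ωB97M-V/def2-TZVP//B3LYP-D3(BJ)/def2-SVP in the gas phase and the energies are given in electronic energy, unless something else is named; a barrier is counted from the minimum at the reactant end of the path. From end to end the step comes with a -34.2 kcal/mol reaction energy in electronic energy between the minima at the two ends of the path at ωB97M-V/def2-TZVP//B3LYP-D3(BJ)/def2-SVP in the gas phase. The climb itself comes out as a 50.6 kcal/mol barrier in electronic energy above the minimum at the reactant end of the path at ωB97M-V/def2-TZVP//B3LYP-D3(BJ)/def2-SVP in the gas phase. For the height, the blind forecast of 40.0 kcal/mol for the barrier in electronic energy above the minimum at the reactant end of the path at ωB97M-V/def2-TZVP//B3LYP-D3(BJ)/def2-SVP in the gas phase came out 10.6 kcal/mol too low.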